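As a bench chemist I start with the groups on the drawing, `C[N+:4]([C-:8](c1ccc(C(F)(F)F)cc1)[CH:3]=[CH2:1])=[CH2:2]>>C[N:4]1[C:8](c2ccc(C(F)(F)F)cc2)=[CH:3][CH2:1][CH2:2]1`. C8 carries the formal negative charge, and two carbon groups sit on it: a phenyl ring with a trifluoromethyl group at its para position, and a vinyl group made up of C3 and C1. C8 is bonded to N4 as well, which carries the formal positive charge and a methyl group and is double-bonded to C2. C3 bears one hydrogen, while C1 and C2 are methylene ends with two hydrogens each. That gives the reactant an open chain of five atoms running C2, N4, C8, C3, C1, with a methylene carbon at each end.

The reaction ties those two ends together: the new C2-C1 bond forms. In the same step, N4-C2 drops to a single bond, C3-C1 drops to a single bond, and C8-C3 rises to a double bond. The product contains a new five-membered ring with one nitrogen atom in it. Both formal charges are gone from the drawing: N4 now has three single bonds, and C1 and C2 are methylene groups bonded to each other.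

The numbers of 39 reactions of our own computing, each, as drawn, a 1,5-electrocyclisation of a C-vinyl azomethine ylide, stand together on a card (a summary in numbers, counted over reactions of one class) of this reaction's class; they all start from an N-methyl azomethine ylide with a CH2 end and with a vinyl group and a second group on its other carbon. A barrier counts from the minimum at the reactant end of the path; all energies are electronic, at ωB97M-V/def2-TZVP//B3LYP-D3(BJ)/def2-SVP in the gas phase. The card's barriers: median 7.2 kcal/mol; eight in ten from 6.1 kcal/mol to 8.2 kcal/mol. Tried on its own members, each left out in turn, the median of the others misses the calculated barrier by 0.7 kcal/mol on the mean; 97% of these estimates lie within two kcal/mol. Left out in its turn, this reaction is given 7.2 kcal/mol. 7.2 kcal/mol is the barrier from this reaction's own calculation. This barrier lies inside the span in which eight of ten of the card's barriers lie. Estimate and calculation agree to the tenth, where the card's mean error is 0.7 kcal/mol. At the saddle point, eight of ten of the card's reactions show C2-C1 at 2.44 Å to 2.48 Å; estimate 2.45 Å, calculation 2.45 Å.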